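The cyclobutyl member: `C[C:1]1(C)[O:7][CH:2]=[C:4]1C1CCC1>>C[C:1](C)=[C:4](C1CCC1)[CH:2]=[O:7]`. The trifluoroacetyl member: `C[C:1]1(C)[O:7][CH:2]=[C:4]1C(=O)C(F)(F)F>>C[C:1](C)=[C:4](C(=O)C(F)(F)F)[CH:2]=[O:7]`. As drawn, from left to right, either reaction is a four-electron ring opening of a 2H-oxete.

One group separates the cyclobutyl member from the trifluoroacetyl member: the substituent on C4. In the cyclobutyl member, C4 carries a saturated ring of four carbons, joined through one ring carbon. In the trifluoroacetyl member, C4 carries a carbonyl carbon, which in turn bears a trifluoromethyl group. The rest of the two reactants is identical. Each is built on a four-membered ring of three carbons and one oxygen, with one double bond in the ring and two methyl groups on a single ring carbon. By the labels, the ring runs through C1, O7, C2 and C4; C1 bears the two methyl groups, C2 bears one hydrogen, and C2-C4 is the ring double bond. In both reactions O7-C1 breaks. In the same step, O7-C2 rises to a double bond, C4-C1 rises to a double bond, and C2-C4 drops to a single bond. The changed group stands on C4, an atom next to C1, which is an end of the bond that breaks. Each product is an open-chain aldehyde, with C2 as its carbonyl carbon and O7 as its oxygen. In each, C1 and C4 are joined by a carbon-carbon double bond, and C4 keeps its group, which in the trifluoroacetyl member's product is a ketone carbonyl.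

Every barrier below is an electronic energy at B3LYP-D3(BJ)/def2-SVP; the energies in both media rest on the geometries optimised in the gas phase; both members' barriers are counted from the reactant at its lowest located minimum; two barriers that lie 1.0 kcal/mol or less apart count as too close to call. In the gas phase the barrier is 26.4 kcal/mol for the cyclobutyl member and 18.9 kcal/mol for the trifluoroacetyl member; the trifluoroacetyl member's is the lower by 7.5 kcal/mol. The barriers in a conductor-like polarizable continuum model of toluene are 25.3 kcal/mol for the cyclobutyl member and 17.6 kcal/mol for the trifluoroacetyl member; between the two lies a gap of 7.7 kcal/mol, the trifluoroacetyl member being the lower. The cyclobutyl member's barrier moves by -1.1 kcal/mol from the gas phase to the conductor-like model of toluene, the trifluoroacetyl member's by -1.3 kcal/mol; the trifluoroacetyl member's barrier less the cyclobutyl member's makes a gap of -7.5 kcal/mol before the change and of -7.7 kcal/mol after, a move of 0.2 kcal/mol. Taking the counted pairs of the class together, 368 pairs of 264 reactions, the median size of a barrier's move is 1.0 kcal/mol, that of a gap's move 0.2 kcal/mol; 0.5 kcal/mol or less holds for eight of ten gaps; of the 296 pairs whose gap is called in the gas phase, the order is kept in the conductor-like model of toluene by 289, turned round by none and too close to call for 7; this pair is one of those counted. Turning to a further pair of the class, the estimate of the gap in the conductor-like model of toluene is the gap in the gas phase, to within 0.5 kcal/mol in eight cases of ten; against a gap's 0.2 kcal/mol, a barrier's own median move is 1.0 kcal/mol: twice as much or more; what is counted is how the change of medium carries through a pair, not the error of the continuum model. Here the gap moves by 0.2 kcal/mol and so lies within the 0.5 kcal/mol that eight of ten keep; and the order stands: the lower barrier is the trifluoroacetyl member's in the gas phase and in the conductor-like model of toluene.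

How often such an estimate holds was counted on some computed cases of the class; for further cases it may hold less often.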